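`Fc1ccc([C:10]2=[C:8](Cl)[C:6](=[O:5])[C:1](=[O:3])[O:9]2)cc1>>[O+:3]#[C-:1].Fc1ccc([C:10](=[O:9])[C:8](Cl)=[C:6]=[O:5])cc1`

`Cl[C:10]1=[C:8](Cl)[C:6](=[O:5])[C:1](=[O:3])[O:9]1>>[O+:3]#[C-:1].Cl[C:10](=[O:9])[C:8](Cl)=[C:6]=[O:5]`

Taken from left to right as drawn, the one reaction is a loss of carbon monoxide from a furan-2,3-dione to an alpha-oxoketene and so is the other.

In both the 4-fluorophenyl member and the chloro member, the left-hand side is one molecule, a five-membered ring of O9, C1, C6, C8 and C10 with a chlorine atom on C8. The right-hand side of each is two separate molecules. One is carbon monoxide, made up of C1 and O3; the other is an open-chain alpha-oxoketene in which O9, C10, C8, C6 and O5 are linked in that sequence. Two bonds break, O9-C1 and C1-C6, so the ring is gone on the right-hand side and C1 is bonded to O3 alone. C1-O3 is drawn as a triple bond there. O9-C10 rises to a double bond, C6-C8 rises to a double bond, and C8-C10 drops to a single bond. The one group that is changed stands on C10: a 4-fluorophenyl group in the 4-fluorophenyl member, a chlorine atom in the chloro member. On the left-hand side, C10 is the ring carbon bonded to O9 and double-bonded to C8. On the right-hand side, it is a carbonyl carbon, double-bonded to O9 and bonded to C8. On both sides the group therefore stands on an atom of O9-C10 and C8-C10, and next to O9, an end of the breaking bond O9-C1.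

Only the kind of energy changes; level and medium stay B3LYP-D3(BJ)/def2-SVP and the gas phase; one definition serves both members: right-hand side less left-hand side, taken between the separate, relaxed molecules of the two sides; two reaction energies within 1.0 kcal/mol of each other are too close to call; otherwise the more negative one is named as the lower; the same structures, optimised at B3LYP-D3(BJ)/def2-SVP, are used for both kinds of energy, and the harmonic frequencies come from that level; zero-point correction means adding, for each molecule, the energy that its harmonic vibrations keep at absolute zero.

For the reaction energy in electronic energy the calculation returns 29.0 kcal/mol for the 4-fluorophenyl member and 11.8 kcal/mol for the chloro member: a difference of 17.2 kcal/mol, and the chloro member lies lower.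

In the zero-point-corrected energy the reaction energy of the 4-fluorophenyl member is 24.8 kcal/mol and that of the chloro member 7.8 kcal/mol, so that the chloro member lies 17.0 kcal/mol lower.

The chloro member's reaction energy less the 4-fluorophenyl member's equals the energy of an exchange on paper, in which the chloro member's reaction runs forwards and the 4-fluorophenyl member's backwards.

The shifts from electronic energy to the zero-point-corrected energy are -4.2 kcal/mol (the 4-fluorophenyl member) and -4.0 kcal/mol (the chloro member): the difference goes from -17.2 kcal/mol to -17.0 kcal/mol, a change of 0.2 kcal/mol.

For this class the count runs over 341 pairs, which draw on 235 reactions: 0.1 kcal/mol is the median size of a difference's change, 4.3 kcal/mol that of a reaction energy's shift; in eight pairs out of ten the change is 0.2 kcal/mol or less; of 196 pairs with a lower member in electronic energy, that member is still the lower in the zero-point-corrected energy in 193, the other one in none, and the call is too close in 3; this pair is part of that count.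

In the case of one more pair from this class, the difference in electronic energy is kept as the estimate in the zero-point-corrected energy, with 0.2 kcal/mol either way covering eight cases out of ten; of the 196 ranked pairs the ranking survives in 193; one reaction energy alone shifts by 4.3 kcal/mol in the median, at least double the 0.1 kcal/mol of a difference; agreement between the two settings is counted; the accuracy of the harmonic treatment is a separate matter.

This pair's own difference changes by 0.2 kcal/mol between the two settings, within the rule's 0.2 kcal/mol; the chloro member stays the lower member, in electronic energy and in the zero-point-corrected energy.

How often such an estimate holds was counted on some computed cases of the class; for further cases it may hold less often.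

B3LYP-D3(BJ)/def2-SVP puts the electronic reaction energies too high: on the same geometries ωB97M-V/def2-TZVP gives +20.5 kcal/mol for the 4-fluorophenyl member and +6.9 kcal/mol for the chloro member.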